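`C[C@:9]1(c2cc(F)cc(F)c2)[CH:6]=[CH:3][O:5]1>>C/[C:9](c1cc(F)cc(F)c1)=[CH:6]/[CH:3]=[O:5]`

`C[C@@:9]1(c2c(F)c(F)c(F)c(F)c2F)[CH:6]=[CH:3][O:5]1>>C/[C:9](c1c(F)c(F)c(F)c(F)c1F)=[CH:6]/[CH:3]=[O:5]`

One class holds both reactions shown: taken from left to right as drawn, either one is a four-electron ring opening of a 2H-oxete.

The 3,5-difluorophenyl member and the pentafluorophenyl member share one reacting framework: the left-hand side of each is a four-membered ring of one oxygen and three carbons, and the right-hand side of each is an open chain with an aldehyde end. In the ring, O5 is bonded to C3 and C9, C3 is doubly bonded to C6, and C6 is bonded to C9, which also carries a methyl group and an aryl group. The open chain runs from C9 through C6 to C3, and C3 with O5 forms the aldehyde end. The bond changes are the same in both members. O5-C9 breaks, so the ring is gone on the right-hand side. O5-C3 rises to a double bond, C6-C9 rises to a double bond, and C3-C6 drops to a single bond. The one group changed from member to member is the aryl group, a 3,5-difluorophenyl group in the one and a pentafluorophenyl group in the other. On both sides of the reaction, a carbon of that group is bonded directly to C9, an atom whose bonds change. The fluorine atoms that tell the two groups apart sit further off, on the aryl ring: the 3,5-difluorophenyl group has them at the two meta positions, and the pentafluorophenyl group has one on each of the five ring carbons other than the carbon bonded to C9.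

Two reaction energies within 1.0 kcal/mol of each other are too close to call; otherwise the more negative one is named as the lower; the four numbers rest on the structures optimised in the gas phase; one definition serves both members: right-hand side less left-hand side, taken between the reactant and the product, each at its lowest located minimum; neither the kind of energy nor the level changes: each number is an electronic reaction energy at B3LYP-D3(BJ)/def2-SVP.

For the reaction energy in the gas phase the calculation returns -27.6 kcal/mol for the 3,5-difluorophenyl member and -29.2 kcal/mol for the pentafluorophenyl member; the difference comes to 1.6 kcal/mol, and the lower value belongs to the pentafluorophenyl member.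

In a conductor-like polarizable continuum model of acetonitrile the reaction energy of the 3,5-difluorophenyl member is -29.9 kcal/mol and that of the pentafluorophenyl member -31.0 kcal/mol; the pentafluorophenyl member's reaction energy is the lower of the two, by 1.1 kcal/mol.

Run the pentafluorophenyl member's reaction forwards and the 3,5-difluorophenyl member's backwards, on paper: the energy of that exchange is the pentafluorophenyl member's reaction energy less the 3,5-difluorophenyl member's.

The shifts from the gas phase to the conductor-like model of acetonitrile are -2.3 kcal/mol (the 3,5-difluorophenyl member) and -1.8 kcal/mol (the pentafluorophenyl member); that takes the difference from -1.6 kcal/mol to -1.1 kcal/mol: a change of 0.5 kcal/mol.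

For 368 pairs from 264 reactions of the class, 0.6 kcal/mol is the median size of a difference's change, 1.0 kcal/mol that of a reaction energy's shift; in eight pairs out of ten the change is 1.1 kcal/mol or less; 303 pairs can be ranked in the gas phase, and in the conductor-like model of acetonitrile the ranking is unchanged in 289, reversed in none and lost, as too close, in 14; that count includes this pair.

For a pair of the class that was not counted, no correction is applied: the difference in the gas phase is taken over in the conductor-like model of acetonitrile, and eight times out of ten that misses by 1.1 kcal/mol or less; of the 303 ranked pairs the ranking survives in 289; single reaction energies are shifted more, but less than twice as much: 1.0 kcal/mol against 0.6 kcal/mol in the median; whether the continuum model is right in itself, these counts do not say.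

The rule, applied to this pair, misses by 0.5 kcal/mol, within the 1.1 kcal/mol allowed; the ranking is the same both times: the pentafluorophenyl member lies lower in the gas phase and in the conductor-like model of acetonitrile.

How often such an estimate holds was counted on some computed cases of the class; for further cases it may hold less often.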